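Here is the problem as it is set. We take `C/[CH:1]=[CH:2]\N.[H]/N=[C:9](\C)[O:7]O>>[H]/N=[C:9](/C)[CH:2](N)[CH:1](C)[O:7]O`, in which the peroxy imidate `[H]/N=C(\C)OO` adds to the enamine `C/C=C\N` and gives one molecule, `[H]/N=C(/C)C(N)C(C)OO`. How high is the barrier, and what kind of transition state is it? The energies are electronic energies at B3LYP-D3/TZVP in the gas phase, each side as the set optimised it, each molecule on its own: the energies and the saddle point come from the RGD1 data set, which assigned the saddle point to this reaction with a trained classifier and reports no path followed from it at a DFT level. Ours are the bond orders (Wiberg, IAO basis) and the IAO charges, at B3LYP-D3(BJ)/def2-SVP on the set's geometries.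

We read the structures. In the reactants C9 carries the imine nitrogen, a methyl group and O7, and O7 carries the hydroperoxy oxygen. C1 bears a methyl group and C2 the amino group. In the product C9-C2 forms and O7-C1 forms, C9-O7 breaks, and C2-C1 drops to a single bond. The reacting atoms C9, O7, C1 and C2 make up a ring of four atoms at the saddle point.

What would one say without a computer? The forecaster reasoned that the amino group pushes density toward C1 and that C1 attacks O7. It reasoned that the C9-O7 bond can release, so that this bond should be much stretched at the saddle point. The forecaster expected C9 to close onto C2 only afterwards, so that this contact should still be long. The forecaster argued that poor overlap in the small ring and charge separation would keep the barrier up, while the polarity of the partners should help.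

Now the saddle point itself, which has 1.90 Å for C9-C2 and 2.00 Å for O7-C1 and 1.59 Å for C9-O7 at the transition state. For the new carbon-carbon contact, the forecast of 2.18 Å for C9-C2 came out 0.28 Å too long. The forecast of 1.95 Å for C9-O7 came out 0.36 Å too long. On how far these bonds have come: at the transition state, C9-C2 is further along than C9-O7, and at the transition state, C9-C2 is further along than O7-C1. The forecaster's guess that C9 would close onto C2 only after C1 attacks O7 did not hold. As a mean, the three forming and breaking bonds have made 40% of their change in bond order on average at the transition state, and the transition state is central.

That leaves the energies. The calculation gives a barrier above the separate reactants that comes to 55.8 kcal/mol. On that height, the blind forecast of 38.0 kcal/mol for the barrier came out 17.8 kcal/mol too low. Next comes a reaction energy of -8.8 kcal/mol. The way back has a reverse barrier above the product that comes to 64.6 kcal/mol.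

The answer: a barrier of 55.8 kcal/mol above the separate reactants at B3LYP-D3/TZVP; a central transition state.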